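`C/C=C(/N)O[C-:5]=[NH2+:2].[CH4:3]`

Bonds to sort out for this step: C5-H3, C5-C3, C3-H3 and C5-N2, in `C/C=C(/N)O[C-:5]=[NH2+:2].[CH4:3]>>C/C=C(/N)O[CH:5]([NH2:2])[CH3:3]`. In this step a carbon-carbon bond forms, a carbon-hydrogen bond forms, a carbon-hydrogen bond breaks and a carbon-nitrogen double bond becomes a single bond; the steps of its class, steps that start from two molecules, taken from a public data set and computed anew, all share this pattern of bonds between the same elements. For the class it counts which bonds change and which of them share an atom, nothing else in the molecules; no member has more than 10 non-hydrogen atoms.

Two molecules go in and one comes out. The first reactant is an open chain, and its reacting end is C5. As drawn, C5 carries a formal negative charge, bears no hydrogen and has two neighbours: the chain oxygen and N2. C5-N2 is drawn as a double bond, and N2 carries the formal positive charge and two hydrogens. On its other side the chain oxygen links to a carbon of a carbon-carbon double bond; that carbon bears an amino group, and its partner in the double bond bears a methyl group and a hydrogen. The second reactant is methane: C3 with H3 and three other hydrogens. Two bonds form, both at C5: C5-H3 and C5-C3. C3-H3 breaks, and C5-N2 drops to a single bond in the same step. At the saddle point C5, C3 and H3 make a three-membered ring of reacting atoms, and N2 lies outside it. The product, `C/C=C(/N)O[CH:5]([CH3:3])[NH2:2]`, carries no formal charges, and its C5 now bears the former H3, a methyl group built on C3, an amino group built on N2 and the chain oxygen.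

B3LYP-D3(BJ)/def2-SVP for energies, geometries and harmonic frequencies alike, ideal gases at 298.15 K and 1 atm each; in this class two molecules meet at the saddle point, and barriers count from the separated molecules. From electronic to Gibbs free energy a barrier adds three changes: zero-point energy, thermal enthalpy, and entropy times minus the temperature. This step's barrier: 37.5 kcal/mol in electronic energy, 46.7 kcal/mol in free energy; the correction is +9.2 kcal/mol. The entropy term alone comes to +10.1 kcal/mol: at the saddle point two molecules move as one unit, and free motion has turned into vibration. 38 steps of the class are counted: their median correction is +9.3 kcal/mol, and four of five run from +7.8 kcal/mol to +10.6 kcal/mol; this step's correction lies inside that range. A margin of 1.5 kcal/mol around the electronic barrier plus 9.3 kcal/mol took in at least four in five of these steps: keep it for a further step. Tried on this step: 37.5 kcal/mol and 9.3 kcal/mol add up to 46.8 kcal/mol; the calculation gives 46.7 kcal/mol: 0.1 kcal/mol off, inside the margin. On the same geometries the more reliable ωB97M-V/def2-TZVP gives this step an electronic barrier of 47.4 kcal/mol.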